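Student: If I quote a barrier for the opening of this aminofuran, how much does the number depend on the level I name?

Tutor: Let us start with the drawn structures. The reactant `N[c:5]1[o:2][cH:7][cH:6][cH:4]1` is a ring of five atoms, four carbons and the oxygen O2. The amino group sits on C5, which is bonded to O2 on one side and to C4 on the other. C4 carries the hydrogen H4, and its other neighbour is C6, which leads on to C7 and back to O2. The product `N[C:5]#[C:4][CH2:6][CH:7]=[O:2]` is an open chain: the amino group still stands on C5, C5 and C4 now share a triple bond, C6 is a methylene carbon, and C7 with O2 makes an aldehyde group.

Reading one structure against the other tells which bonds must change. C5-O2 breaks, and that opens the ring. C4-H4 breaks and C6-H4 forms, so the hydrogen moves to the neighbouring carbon. C6-C7 drops to a single bond, and C7-O2 rises to a double bond. At the saddle point the reacting atoms form a ring of six atoms.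

Now your question splits into parts. How high is the barrier at the level at which the geometries were optimised? What do the other levels give as single points on those geometries? And how large is each shift?

A word on conventions before any energy: barriers are counted from the minimum at the reactant end of the path; unless something else is named they are given in electronic energy, in the gas phase, at B3LYP-D3(BJ)/def2-SVP.

For the barriers, on the geometries optimised at B3LYP-D3(BJ)/def2-SVP, the saddle point's and those of the minima on both sides, the barrier in electronic energy above the minimum at the reactant end of the path in the gas phase comes to 90.0 kcal/mol at B3LYP-D3(BJ)/def2-SVP, 90.3 kcal/mol at M06-2X/def2-TZVP and 89.0 kcal/mol at ωB97M-V/def2-TZVP.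

The energy change from the furan to the open chain is a separate matter. At the geometry's own level the step has a reaction energy in electronic energy between the minima at the two ends of the path at B3LYP-D3(BJ)/def2-SVP in the gas phase that comes to 39.2 kcal/mol. The next level yields a reaction energy in electronic energy between the minima at the two ends of the path at M06-2X/def2-TZVP//B3LYP-D3(BJ)/def2-SVP in the gas phase that comes to 37.8 kcal/mol. The remaining level returns a reaction energy in electronic energy between the minima at the two ends of the path at ωB97M-V/def2-TZVP//B3LYP-D3(BJ)/def2-SVP in the gas phase that comes to 38.5 kcal/mol.

That leaves the shifts of the barrier, in the same order of levels. For one, in electronic energy in the gas phase, the change from B3LYP-D3(BJ)/def2-SVP to M06-2X/def2-TZVP//B3LYP-D3(BJ)/def2-SVP moves the barrier, counted from the minimum at the reactant end of the path, by 0.4 kcal/mol, which counts as about the same. For the other, in electronic energy in the gas phase, the change from B3LYP-D3(BJ)/def2-SVP to ωB97M-V/def2-TZVP//B3LYP-D3(BJ)/def2-SVP moves the barrier, counted from the minimum at the reactant end of the path, by 0.9 kcal/mol, which counts as about the same.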